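The question: for `C[C@H](COc1c(cccc1Cl)Cl)[N:3](Cc1cc2C(NC(c2cc1)(C)C)(C)C)CCC[CH2:5][Br:6]>>C1[CH2:5][N+:3]([C@@H](COc2c(Cl)cccc2Cl)C)(Cc2ccc3C(C)(NC(c3c2)(C)C)C)CC1.[Br-:6]`, how high is the barrier, and how long are N3-C5 and C5-Br6 in the transition structure?

The forecaster pictured a back-side attack of N3 on C5 that expels bromide. It reasoned that a neutral molecule turning into an ion pair would pay for the charge separation almost entirely through attraction to the departing bromide. That should make the transition state fairly late and strongly polar, with the carbon-bromine bond well stretched and the new nitrogen-carbon bond substantially formed. The forecaster argued that the tether of four carbons would suit ring closure and that only a few rotors would be frozen. It expected the attack angle to be somewhat bent. The forecaster judged that a nitrogen becoming quaternary would cost a little energy, and it thought that the alkyl groups would make this nitrogen a good donor. It reasoned that bromide would be a good leaving group, but that a penalty for the charge separation would remain.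

The step is a ring closure in which an amine drives out bromide from its own chain. The drawn reactant carries Br6 on C5, at the end of a chain of four carbons on N3. The drawn product has a five-membered ring. N3 is neutral in the reactant and bears the positive charge in the product, beside a bromide ion. Between these two structures, N3-C5 forms and C5-Br6 breaks.

Behind both geometries and energies stands the neural network potential OrbMol v2. Gas-phase free energy (298 K and 1 atm, low modes treated after Grimme) is meant, counted from the reactant-side minimum, if nothing else is said.

How high is the climb? The computation shows a 28.6 kcal/mol barrier. The blind guess of 23.0 kcal/mol for the barrier lies 5.6 kcal/mol under the calculated value. For the step as a whole, the computed figure is a reaction energy that comes to 13.6 kcal/mol between the two end minima, where the products stay together as an ion pair. The path was traced from one starting conformer.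

How far have the two bonds changed at the saddle point? The Wiberg bond orders stem from GFN2-xTB. The two bonds show a bond order of 0.33 for N3-C5 in the transition state and a bond order of 0.54 for C5-Br6.

Now the lengths. The bond to bromine has a C5-Br6 distance of 1.95 Å at the path's start and a C5-Br6 distance of 2.52 Å in the transition structure. The guess of 2.60 Å for C5-Br6 is 0.08 Å longer than the calculated value. The new bond to nitrogen has N3-C5 of length 1.53 Å in the path's last minimum and an N3-C5 distance of 2.05 Å at the saddle point. The forecast of 2.07 Å for N3-C5 is 0.02 Å longer than the calculated value. The potential approximates ωB97M-V with def2-TZVPD. The reaction energy is uphill only because nothing solvates the ions in the gas phase: in a polar solvent such a ring closure runs downhill, to the ammonium salt.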